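Begin at the reactant end of the path, before any bond has started to change. Here is the whole step as drawn, with its reacting atoms labelled: `CO[C@H:2]1[CH:8]=[C:3](C(=O)N(C)C)[C:5]1=O>>CO/[CH:2]=[CH:8]/[C:3](C(=O)N(C)C)=[C:5]=O`. As drawn, from left to right, this step is an electrocyclic ring opening of a cyclobutenone to a vinylketene.

What do you have in front of you at the left of the arrow? A four-membered ring of carbon atoms. Walk round it with me: C2, C8, C3, C5, and back to C2. What does each of these atoms carry? C2 is the saturated ring carbon: it bears a methoxy group and one hydrogen, and it is the one stereocentre of the molecule as drawn. C8 bears one hydrogen and is joined to C3 by the ring's double bond. C3 bears the dimethylamide group, attached through that group's carbonyl carbon. C5 is the ring's carbonyl carbon, and it sits between C3 and C2.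

Now look at the neighbours of the bond that goes. Which bond is that? C5-C2 breaks, and it is the one bond lost in this step. No new bond appears between atoms that were apart in the reactant. The methoxy group therefore sits directly on one end of the breaking bond, and the ring carbonyl oxygen sits on the other. The dimethylamide group stands on C3, the ring neighbour of C5.

What happens to the remaining ring bonds? The other three changes are changes of order. C8-C2 rises to a double bond. C3-C8 drops to a single bond. C5-C3 rises to a double bond.

Read the right of the arrow and you find the same four carbons as an open chain. C2 still bears its methoxy group and its hydrogen, and it is no longer a stereocentre. C8 still bears its hydrogen. C3 still bears the dimethylamide group. C5 is now the end of the chain, doubly bonded to C3 and to its oxygen.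

How far have these bonds come when the path crosses its saddle point, and where does this step stand among its like?

How far a bond has come means the share that it has made of its change in Wiberg bond order between the path's two ends; energies are electronic, at B3LYP-D3(BJ)/def2-SVP, in the gas phase, counted from the minimum at the reactant end of the path. 19.8 kcal/mol is the barrier, -8.7 kcal/mol the reaction energy. The saddle point has C5-C2 at 2.03 Å (bond order 0.44). The 632 steps of its class, computed alike, have a median of 59% for how far the breaking bond has come at the saddle point, and eight of ten lie between 56% and 63%; here it is 53%: this step lies under the lower end of that span. These steps split at their median reaction energy, -1.5 kcal/mol: the half with the lower reaction energies has its saddle points at a median of 58%, the other half at 60%: in this class the bonds have come less far at the saddle points of the steps with the lower reaction energies; this step is of the half with the lower reaction energies. Three classes computed alike, in the order of their median reaction energies, each with that median and with the median of how far the bonds have come at its saddle points: 258 steps of the kind a 1,3-dipolar cycloaddition of an azomethine ylide to an alkene: -43.0 kcal/mol, 27%; 68 steps of the kind a [2+2] cycloaddition of two ketenes to a cyclobutane-1,3-dione: -27.8 kcal/mol, 39%; this step's own class, 632 steps: -1.5 kcal/mol, 59%. In this step's class the bonds have come within 4 points of the class's median in eight of ten or more of the steps: so much to allow for on a next step of the class; less far the lower that next step's reaction energy.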